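Let us put two reactions on the board and read them slowly. `C[C:8]12C[CH:10]1[C:6](=O)[NH:9]2>>C[C:8]1=[CH:10]C1.O=[C:6]=[NH:9]` and `C#C[C@H]1N[C@H:7]1[C:5]#[N:4]>>C#C[C@H]1N[C@H:7]1[N+:4]#[C-:5]`: we call them the first reaction and the second reaction, in the order in which they now stand.

We turn to the first reaction. What goes in is a single molecule, `C[C:8]12C[CH:10]1[C:6](=O)[NH:9]2`, and it is bicyclic. A three-membered ring of carbons is fused to a four-membered ring that holds an amide: a carbonyl carbon with its oxygen outside the ring, and a nitrogen that bears a hydrogen. Now the labels. C8 is the ring-fusion carbon that bears the methyl group, and it is bonded to the nitrogen N9. C10 is the other ring-fusion carbon; it bears a hydrogen and is bonded to the carbonyl carbon C6. C6 and N9 are bonded to each other, and that closes the amide ring. The unlabelled methylene carbon bridges C8 and C10, and its bonds stay what they are.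

Which bonds change? C10-C6 breaks, and C8-N9 breaks. These are two sides of the amide ring that share no atom. The two remaining sides go the other way: C8-C10 rises to a double bond, and N9-C6 rises to a double bond. At the saddle point the reacting atoms form a ring of four atoms. What is there at the end that was not there at the start? Two molecules. One is `C[C:8]1=[CH:10]C1`, the carbon ring with the methyl group still on C8 and a double bond inside the ring. The other is `O=[C:6]=[NH:9]`, a chain of three heavy atoms in which C6 is doubly bonded to the oxygen on one hand and to N9 on the other, with the hydrogen still on N9. How high is the climb to that saddle point?

All barriers here stand at ωB97M-V/def2-TZVP on geometries from B3LYP-D3(BJ)/def2-SVP in the gas phase; each barrier is counted from the minimum at the reactant end of the path. The frequencies at B3LYP-D3(BJ)/def2-SVP give the zero-point and thermal terms; the temperature is 298.15 K. The barrier of the first reaction, kind by kind, in kcal/mol: 61.5 (electronic energy), 58.0 (with zero-point energy), 58.6 (enthalpy), 56.8 (free energy, harmonic, 1 atm), 57.1 (free energy, low modes after Grimme, 1 M).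

Now the second reaction. What goes in is again a single molecule, `C#C[C@H]1N[C@H:7]1[C:5]#[N:4]`. It is a three-membered ring of two carbons and a nitrogen that bears a hydrogen. One ring carbon bears an ethynyl group. The other ring carbon is C7, and it bears a cyano group, bound through the carbon C5, with the nitrogen N4 at the outer end. Which bonds change here? C7-C5 breaks, and C7-N4 forms. The two-atom group keeps its triple bond as drawn and turns round, and C7 ends up holding it by the nitrogen. The product is `C#C[C@H]1N[C@H:7]1[N+:4]#[C-:5]`, an isocyano compound. New at the end are two formal charges, a positive one on N4 and a negative one on C5, which is now the terminal atom. The ring, the ethynyl group and the hydrogen on the ring nitrogen stand untouched in the drawing.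

The second reaction's barrier in kcal/mol: electronic energy 58.4; with zero-point energy 56.4; enthalpy 56.3; free energy (harmonic, 1 atm) 56.6; free energy (low modes after Grimme, 1 M) 56.5.

We set the two side by side, reading only the drawings for the moment. Each starts from one molecule with a three-membered ring, and each keeps that ring to the end. Each has a ring nitrogen with a hydrogen on it. In the first reaction two bonds break and two that stay rise to double bonds; in the second reaction one bond breaks and one forms. The first reaction opens a ring and ends with neutral fragments; the second reaction opens none and ends with a pair of formal charges. The atoms, the groups and the ring systems differ in many ways besides. On the count of molecules and on hydrogen, the first reaction's one reactant molecule ends as two molecules, the second reaction's stays one; in neither is a hydrogen among the atoms whose bonds form or break.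

What does the zero-point energy do to each barrier? In the calculation, adding zero-point energy moves the first reaction's barrier by -3.5 kcal/mol and the second reaction's by -2.0 kcal/mol: the first reaction's step is the lower by 1.5 kcal/mol. And the step that brings in the thermal free-energy terms? Here going from enthalpy to free energy (harmonic, 1 atm) moves the second reaction's barrier by +0.3 kcal/mol and the first reaction's by -1.8 kcal/mol: the second reaction's step is the higher by 2.1 kcal/mol.

How do the zero-point steps sit among other computed reactions of their own sort? Among the fragmentations, the first reaction's zero-point step, -3.5 kcal/mol, lies between the first and the last tenth of the 1,588 computed reactions in which one molecule ends as more: median -4.2 kcal/mol, first and last tenth -6.1 kcal/mol and -2.3 kcal/mol. Among the rearrangements, the second reaction's zero-point step, -2.0 kcal/mol, lies between the first and the last tenth of the 5,363 computed reactions in which one molecule stays one: median -2.2 kcal/mol, first and last tenth -3.9 kcal/mol and -0.9 kcal/mol.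

Next comes the standard state. A move of the standard state from 1 atm to 1 M changes neither free-energy barrier: one species goes in and one saddle point comes out in each reaction.

Which barrier stands above the other at the two ends of the ladder? Computed, the first reaction's barrier is the higher in both: by 3.1 kcal/mol in electronic energy and by 0.6 kcal/mol in free energy (low modes after Grimme, 1 M), a gap narrower by 2.5 kcal/mol. As for the pair of zero-point steps, the zero-point step is the lower for the reaction whose molecule ends as more, as in 66 of 100 pairs of this kind.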